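`[Cl:6][C:2][Cl:4].CC(C)(C(F)(F)F)[C:7]#[CH:9]>>CC(C)(C(F)(F)F)[C:7]1=[CH:9][C:2]1([Cl:6])[Cl:4]`

`[Cl:6][C:2][Cl:4].COc1ccc(C(C)(C)[C:7]#[CH:9])cc1>>COc1ccc(C(C)(C)[C:7]2=[CH:9][C:2]2([Cl:6])[Cl:4])cc1`

The pair shown is made of two reactions of a single class: each time, from left to right as drawn, an addition of a singlet carbene to an alkyne (a cyclopropene forms).

The trifluoromethyl member carries a trifluoromethyl group at the spot where the 4-methoxyphenyl member carries a 4-methoxyphenyl group, and that is the one change between the two drawings. On the left-hand side of each reaction stand two separate molecules: a carbene, whose carbon C2 bears the chlorine atoms Cl4 and Cl6, and a terminal alkyne, with C9 as the end carbon bearing hydrogen and C7 as the inner carbon. On the right-hand side stands one molecule, a cyclopropene, with a ring made of C2, C7 and C9 and both chlorine atoms on C2.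

For both members, the right-hand side has two bonds that the left-hand side lacks, C2-C9 and C2-C7. C7-C9 is a triple bond on the left and a double bond on the right. None of the drawn bonds is gone.

The changed group stands on no reacting atom and next to none: it is further off. On each side it is attached to a carbon bearing two methyl groups, and that carbon is bonded to C7, an alkyne carbon on the left and a ring carbon on the right. In the 4-methoxyphenyl member the attachment runs through a carbon of the benzene ring, with the methoxy group at the opposite ring position.

A difference of 1.0 kcal/mol or less is too close to call; above that, the lower reaction energy is the more negative or less positive one; only the medium changes; the reaction energies stay electronic and at B3LYP-D3(BJ)/def2-SVP; structures are not part of the comparison: reactants and products are the gas-phase ones in both media; right-hand side less left-hand side, taken between the separate, relaxed molecules of the two sides: that is either member's reaction energy.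

Taken in the gas phase, the reaction energy is -74.4 kcal/mol in the trifluoromethyl member's case and -74.9 kcal/mol in the 4-methoxyphenyl member's; neither is named as the lower, since 0.5 kcal/mol is too close to call.

In a conductor-like polarizable continuum model of acetonitrile the reaction energy of the trifluoromethyl member is -73.3 kcal/mol and that of the 4-methoxyphenyl member -74.7 kcal/mol; the difference comes to 1.4 kcal/mol, and the lower value belongs to the 4-methoxyphenyl member.

The difference, the 4-methoxyphenyl member's reaction energy less the trifluoromethyl member's, is what a formal exchange would cost or give: the 4-methoxyphenyl member's reaction forwards together with the trifluoromethyl member's backwards.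

Between the gas phase and the conductor-like model of acetonitrile the shifts in reaction energy are +1.1 kcal/mol for the trifluoromethyl member, +0.2 kcal/mol for the 4-methoxyphenyl member; with its sign, the difference is -0.5 kcal/mol before and -1.4 kcal/mol after the change, 0.9 kcal/mol apart.

In this class, where 177 pairs of 135 reactions are counted, the median sizes are 0.4 kcal/mol for the shift of a reaction energy and 0.3 kcal/mol for the change of a difference; in eight pairs out of ten the change stays at 0.7 kcal/mol or less; a lower member is named in the gas phase in 79 pairs; in the conductor-like model of acetonitrile that member stays lower in 67, gives way in none, and the call is too close in 12; this pair is one of the pairs counted for the class.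

On a further pair from this class, the difference in the gas phase is kept as the estimate in the conductor-like model of acetonitrile, with 0.7 kcal/mol either way covering eight cases out of ten; the lower member stays the lower in 67 of 79 pairs that can be ranked; single reaction energies are shifted more, but less than twice as much: 0.4 kcal/mol against 0.3 kcal/mol in the median; the accuracy of the continuum model is not what these counts test.

This pair: a change of 0.9 kcal/mol in the difference, outside the 0.7 kcal/mol that covers eight pairs in ten; the call is too close in the gas phase; in the conductor-like model of acetonitrile the lower reaction energy belongs to the 4-methoxyphenyl member.

How often such an estimate holds was counted on some computed cases of the class; for further cases it may hold less often.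

With the geometries unchanged, a better level, ωB97M-V/def2-TZVP, gives gas-phase reaction energies of -68.4 kcal/mol for the trifluoromethyl member and -68.9 kcal/mol for the 4-methoxyphenyl member.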